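The forecaster's first thought on seeing `Fc1cc(F)cc(/[CH:1]=[CH:2]/[O:5][CH2:8][CH:9]=[CH2:3])c1` and `Fc1cc(F)cc([C@H:1]([CH2:3][CH:9]=[CH2:8])[CH:2]=[O:5])c1` was that this should be a rearrangement in which six atoms change partners within one ring. From the drawings alone: C1 carries the difluorophenyl group and is double-bonded to C2, C2 is joined to O5, O5 to the methylene C8, C8 to C9, and C9 is double-bonded to the terminal C3. In the product C1-C3 is a new bond and O5-C8 is lost. C2-O5 rises to a double bond, and so does C8-C9. C1-C2 drops to a single bond, and so does C9-C3. The ring at the transition state has six atoms and the boat shape.

Notes on how the forecast went. The forecaster reasoned that trading the ether linkage and an alkene for a carbonyl group and a carbon-carbon single bond should release energy. It thought that this should pull the transition state toward the reactant side, but that both bonds would be partly changed there. Its committed guess was central. For the barrier, the forecaster argued that the boat arrangement should cost extra over the alternative folding of the ring. It reasoned that the aryl group on C1 could spread out whatever character develops there, and that this should take something off again. For the geometry, the forecaster pictured an open ring, and it expected the forming bond to be the longer of the two. It thought that breaking would run somewhat ahead of making.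

Now the calculation, geometry to begin with. The ether bond starts with O5-C8 at 1.42 Å at the reactant end of the path. The optimised saddle point has O5-C8 at 2.02 Å at the transition state. The forecast of 1.95 Å for O5-C8 is 0.07 Å shorter than the calculated value and counts as a hit. Across the ring, the same structure shows C1-C3 at 2.46 Å, to be set beside C1-C3 at 1.53 Å at the product end of the path. For this contact, the blind forecast of 2.25 Å for C1-C3 at the transition state is 0.21 Å shorter than the calculated value.

Next question: how far has each bond come? A convention to note: the bond orders are of Wiberg's kind, in the IAO basis and the charges are IAO charges, at B3LYP-D3(BJ)/def2-SVP. By that count, O5-C8 stands at 63% of its change in bond order at the transition state, and C1-C3 stands at 26% of its change in bond order. For the pair, on average the two forming and breaking bonds stand at 44% of their change in bond order. On the position along the path: the blind forecast that the transition state would be central holds: this is a central transition state.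

Finally the energy. Convention for my later self: barriers are counted from the minimum at the reactant end of the path; unless something else is named they are given in enthalpy, in the gas phase, at B3LYP-D3(BJ)/def2-TZVP//B3LYP-D3(BJ)/def2-SVP. The product side comes with a reaction energy in enthalpy between the minima at the two ends of the path at B3LYP-D3(BJ)/def2-TZVP//B3LYP-D3(BJ)/def2-SVP in the gas phase that comes to -12.0 kcal/mol. The climb to the boat saddle point comes out as a 25.8 kcal/mol barrier in enthalpy above the minimum at the reactant end of the path at B3LYP-D3(BJ)/def2-TZVP//B3LYP-D3(BJ)/def2-SVP in the gas phase. As to its height, the blind forecast of 31.0 kcal/mol for the barrier in enthalpy above the minimum at the reactant end of the path at B3LYP-D3(BJ)/def2-TZVP//B3LYP-D3(BJ)/def2-SVP in the gas phase lies 5.2 kcal/mol over the calculated value. For steps of this kind the more reliable ωB97M-V/def2-TZVP puts the barrier about 8 kcal/mol higher than B3LYP-D3(BJ)/def2-TZVP does.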